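`[H]/N=C(C)/[C:4](C)=[N:3]/[H].C[CH2:7][CH3:2]`

The bonds to be made and broken, H7-C4, H2-N3, C7-H7 and C2-H2, belong to the reaction `[H]/N=C(C)/[C:4](C)=[N:3]/[H].C[CH2:7][CH3:2]>>C[CH:7]=[CH2:2].[H]/N=C(\C)[CH:4](C)[NH2:3]`. A carbon-hydrogen bond forms, a hydrogen-nitrogen bond forms, two carbon-hydrogen bonds break, a carbon-carbon single bond becomes a double bond and a carbon-nitrogen double bond becomes a single bond: this pattern the step shares with the other members of its class, steps that start from two molecules, all from a public data set, all recomputed alike. Of a structure only the changing bonds, and which of them have an atom in common, decide on membership; 9 non-hydrogen atoms is the largest member's size. The molecule on the left is a diimine: two imine carbons joined by a single bond, each bearing a methyl group, and each imine nitrogen bearing one hydrogen. C4 is one of these carbons and N3 the nitrogen double-bonded to it. The molecule on the right is propane, with C7 as its central carbon, bearing H7, another hydrogen and a methyl group, and C2 as a terminal carbon, bearing H2 and two other hydrogens. C7-H7 and C2-H2 break, on adjacent carbons of propane; H7-C4 forms at the imine carbon and H2-N3 at its nitrogen. C7-C2 rises to a double bond and C4-N3 drops to a single bond. At the saddle point the reacting atoms C7, H7, C4, N3, H2 and C2 form a ring of six atoms. The products are propene and an amino imine in which C4 bears the former H7, a methyl group, N3 and the remaining imine carbon, while N3 is an amino nitrogen bearing the former H2 and one other hydrogen. Electronic energies in the gas phase, barriers from the separated molecules; both levels on geometries from B3LYP-D3(BJ)/def2-SVP. At B3LYP-D3(BJ)/def2-SVP this step's barrier is 42.9 kcal/mol, at ωB97M-V/def2-TZVP 52.4 kcal/mol: a move by +9.5 kcal/mol. Eight of ten of the 54 steps of its class computed alike show a move between +8.4 kcal/mol and +11.5 kcal/mol, with a median of +9.5 kcal/mol: this step lies inside that span. Take the barrier at B3LYP-D3(BJ)/def2-SVP of a next step computed alike and add the median of its class; the barrier at ωB97M-V/def2-TZVP should lie within 2.0 kcal/mol of that: of the steps counted, eight of ten or more bear that out. If nothing is added, this step's barrier at B3LYP-D3(BJ)/def2-SVP is 9.5 kcal/mol off the one at ωB97M-V/def2-TZVP; adding the median gives 52.4 kcal/mol and leaves 0.0 kcal/mol: within the allowance. The 54 steps counted include this step.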